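`C[C:1]#[N+:3][C-:4](C(F)(F)F)[C:9](C)=[O:7]`

How close does O7 stand to C1 at the saddle point on the way through `C[C:1]#[N+:3][C-:4](C(F)(F)F)[C:9](C)=[O:7]>>C[c:1]1[n:3][c:4](C(F)(F)F)[c:9](C)[o:7]1`? As drawn, from left to right, this step is a ring closure of a C-acyl nitrile ylide to an oxazole. On the left, C1 carries a methyl group and a triple bond to N3, which bears the formal positive charge. C4 bears the formal negative charge and the trifluoromethyl group, and it is joined to C9, which carries a second methyl group and the carbonyl oxygen O7. The product is a five-membered ring. The one bond that forms is C1-O7. C1-N3 drops to a double bond, C9-O7 drops to a single bond, and C4-C9 gains double-bond character. How far have these changes gone at the saddle point? Does O7 pass charge to C1 on the approach? What energy does the passage cost, and where does the step end?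

The optimised saddle point has C1-O7 at 2.55 Å at the transition state, against C1-O7 at 1.36 Å at the product end of the path. The charges are IAO charges and the bond orders are of Wiberg's kind, in the IAO basis, at B3LYP-D3(BJ)/def2-SVP. C1-O7 has made 8% of its change in bond order at the transition state. The same structure shows C1-O7 with a bond order of 0.14. Along the chain it holds C1-N3 with a bond order of 2.31, C9-O7 with a bond order of 1.66 and C4-C9 with a bond order of 1.17. The saddle point is early. On the question of charge, the oxygen has O7 with a charge of -0.46 e at the reactant end of the path and O7 with a charge of -0.48 e at the transition state. Its partner has C1 with a charge of 0.15 e at the reactant end of the path and C1 with a charge of 0.22 e at the transition state.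

Now the energies. What follows is electronic energy at ωB97M-V/def2-TZVP on geometries from B3LYP-D3(BJ)/def2-SVP in the gas phase wherever nothing else is named, with each barrier counted from the reactant at its lowest located minimum. For the passage through the saddle point, the calculation gives a barrier in electronic energy above the reactant at its lowest located minimum at ωB97M-V/def2-TZVP//B3LYP-D3(BJ)/def2-SVP in the gas phase that comes to -0.1 kcal/mol. The step ends with a -48.1 kcal/mol reaction energy in electronic energy between the separate, relaxed molecules of the two sides at ωB97M-V/def2-TZVP//B3LYP-D3(BJ)/def2-SVP in the gas phase.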